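In the cyclohexenone `C[C:3]1=[CH:1]CCCC1=O`, C3 carries a methyl group and is bonded to the carbonyl carbon, while its partner in the double bond, C1, carries one hydrogen and is bonded to a methylene group. The ring of this molecule has six members: the carbonyl carbon, the two alkene carbons and three methylene groups. The other reactant is the nitrile oxide `[CH:7]#[N+:6][O-:9]`, a linear chain of three heavy atoms in the order C7, N6, O9. Its only substituent is the hydrogen on C7; N6 bears the formal positive charge and O9 the formal negative charge. The reaction as a whole is `[CH:7]#[N+:6][O-:9].C[C:3]1=[CH:1]CCCC1=O>>C[C@:3]12C(=O)CCC[C@H:1]1[O:9][N:6]=[CH:7]2`. The two ends of the chain add across the double bond of the ring in one step: C7-C3 forms, joining the carbon end of the chain to the methyl-bearing carbon, and O9-C1 forms, joining the oxygen end to the carbon that carries hydrogen. In the same step, C3-C1 drops to a single bond and the triple bond C7-N6 drops to a double bond. The product is the bicycle `C[C@:3]12C(=O)CCC[C@H:1]1[O:9][N:6]=[CH:7]2`. Its new five-membered ring runs through C3, C7, N6, O9 and C1, and it shares C3 and C1 with the original six-membered ring. The methyl group stays on C3, which now has four carbon neighbours: the methyl carbon, the carbonyl carbon, C1 and C7. C1 keeps its hydrogen and its methylene neighbour and now also bears O9. C7 keeps its hydrogen. The carbonyl group stays in the six-membered ring, directly beside C3 and outside the new ring, and the three methylene groups remain in place. As drawn, C3 and C1 are both stereocentres in the product.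

For this reaction's class there is a card, counted over 51 reactions that we computed ourselves; as drawn, each is a 1,3-dipolar cycloaddition of a nitrile oxide to an alkene, and each has a path that joins its two ends; all of them pair a nitrile oxide with a cyclic enone, and vary in the group on the nitrile oxide's carbon and in the group on the double-bond carbon beside the carbonyl carbon of the cyclohexenone. A barrier counts from the separated molecules; all energies are electronic, at ωB97M-V/def2-TZVP//B3LYP-D3(BJ)/def2-SVP in the gas phase. Eight of ten barriers of the card lie between 8.6 kcal/mol and 14.5 kcal/mol; the median is 12.2 kcal/mol. How far such an estimate carries, the members show: left out in turn and given the median of the others, they are missed by 2.0 kcal/mol on the mean; for 57% of them the estimate lies within two kcal/mol. Left out in its turn, this reaction is given 12.1 kcal/mol. Calculated, the barrier is 13.4 kcal/mol. That lies inside the span of the card's middle eight tenths. The estimate missed by 1.3 kcal/mol, too low; that is smaller than the card's mean error of 2.0 kcal/mol. At the saddle point, C7-C3 measures 2.12 Å to 2.28 Å in eight of ten of the card's reactions, 2.21 Å by the card's estimate and 2.19 Å in the calculation; O9-C1 measures 2.20 Å to 2.56 Å in eight of ten of the card's reactions, 2.33 Å by the card's estimate and 2.29 Å in the calculation. Judged by how far the bond changes have come, the transition state is early.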